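The ring in which the bonds change belongs to the saddle point of the step `C[CH3:7].[H]/[N:5]=[CH:9]/[C:3](O)=[C:2]=C>>C=[C:2](/[C:3](O)=[CH:9]\[NH2:5])[CH2:7]C`, and it holds six reacting atoms: C7, H7, N5, C9, C3 and C2. A class here gathers steps in which the same bonds change; in this step a carbon-carbon bond forms, a hydrogen-nitrogen bond forms, a carbon-hydrogen bond breaks, a carbon-carbon single bond becomes a double bond, a carbon-carbon double bond becomes a single bond and a carbon-nitrogen double bond becomes a single bond; its fellow members are steps that start from two molecules, from a public data set, recomputed here. The sorting looks at the changing bonds and at which of them share an atom, at nothing beyond in the molecules; the members hold up to 9 non-hydrogen atoms. One partner is ethane, whose carbon C7 carries H7, two other hydrogens and a methyl group. The other partner is an open chain: N5 carries one hydrogen and a double bond to C9, C9 carries one hydrogen and a single bond to C3, C3 carries a hydroxyl group and a double bond to C2, and C2 carries a second double bond to a terminal methylene carbon. Neither molecule carries a formal charge. C7-H7 breaks, and N5-H7 forms. C7-C2 forms as the new carbon-carbon bond between the two molecules. N5-C9 drops to a single bond, C3-C9 rises to a double bond, and C3-C2 drops to a single bond. In the product N5 is an amino nitrogen on C9 bearing H7, C7 is the methylene carbon of an ethyl group on C2, and C3 carries its hydroxyl group on the new double bond to C9. Both barriers count from the separated molecules, at B3LYP-D3(BJ)/def2-SVP in the gas phase, with geometries and harmonic frequencies of that level; in this class two molecules meet at the saddle point. At absolute zero the vibrations still hold energy, the zero-point energy; its change up to the saddle point corrects the electronic barrier. This step's barrier is 50.4 kcal/mol in electronic energy and 48.1 kcal/mol with zero-point energy: a correction of -2.3 kcal/mol. 48 steps counted for the class: a median correction of -1.2 kcal/mol, four in five between -2.0 kcal/mol and -0.3 kcal/mol; this step's correction lies under that range. An estimate for a further step of the class: its electronic barrier with 1.2 kcal/mol taken off, give or take 0.9 kcal/mol; at least four counted steps in five bear that out. On this step the rule predicts 49.2 kcal/mol, the calculation finds 48.1 kcal/mol, 1.1 kcal/mol away, outside the margin.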